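`c1ccc([C:2]#[N+:6][S-:3])cc1.C[C:7]#[C:5]c1ccccn1`

Two bonds have to be made in this case, C2-C7 and S3-C5, and no drawn bond has to break outright. C2-N6 and C7-C5 stay in place, each drawn triple on the left and as a ring bond on the right. You have the whole change in front of you here: `c1ccc([C:2]#[N+:6][S-:3])cc1.C[C:7]#[C:5]c1ccccn1>>C[c:7]1[c:2](-c2ccccc2)[n:6][s:3][c:5]1-c1ccccn1`. The step drawn here, read from left to right, is a 1,3-dipolar cycloaddition of a nitrile sulfide to an alkyne.

Read the two partners one at a time. The left-hand one, `[S-:3][N+:6]#[C:2]c1ccccc1`, has a chain of three atoms: C2 carries the phenyl ring and is joined to N6, and N6 carries S3. As drawn, N6 has the formal positive charge and S3 the formal negative one. The right-hand partner, `C[C:7]#[C:5]c1ccccn1`, is an alkyne with two different ends: C7 carries a methyl group, and C5 carries a pyridine ring, joined through the ring carbon next to the ring nitrogen. Check the pairing in the drawing: C2 meets C7, the methyl end, and S3 meets C5, the pyridine end.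

Now look at the right-hand side, `C[c:7]1[c:2](-c2ccccc2)[n:6][s:3][c:5]1-c1ccccn1`. This molecule has one new five-membered ring. Walk round it and you pass C2, N6, S3, C5 and C7, and then you are back at C2. The phenyl ring, the methyl group and the pyridine ring all remain on the atoms that carried them in the partners.

Now follow the path from the reactant end. Unless the sentence names something else, read every energy as electronic energy at B3LYP-D3(BJ)/def2-SVP in the gas phase and every barrier as measured from the complex of the two partners. Charges are IAO charges and bond orders are Wiberg bond orders in the IAO basis. Keep your eye on C2-C7 and S3-C5: at 24% of the stretch of the path in which the bonds change, the electronic energy at B3LYP-D3(BJ)/def2-SVP in the gas phase is 19.9 kcal/mol above the complex of the two partners, with C2-C7 at 2.54 Å (bond order 0.14), S3-C5 at 2.59 Å (0.21).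

How high is the barrier? The calculation gives a barrier that comes to 20.0 kcal/mol above the complex of the two partners, in electronic energy at B3LYP-D3(BJ)/def2-SVP in the gas phase. Beside it stands a barrier that comes to 22.0 kcal/mol above the complex of the two partners, in electronic energy at ωB97M-V/def2-TZVP//B3LYP-D3(BJ)/def2-SVP in the gas phase.

Where does the transition state lie? The transition state is reached at 27% of the stretch of the path in which the bonds change.

And how would you class it, early or late? Early or late is judged here by the bond orders: on average the two forming bonds have come 17% of their way at the transition state (early under 40%, late over 60%), which makes it early; the place on the way, in per cent of the stretch, is a second measure. The path runs in one stage.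

Now come back to C2-C7 and S3-C5, the two new bonds of the ring: at 97% of the stretch of the path in which the bonds change, the electronic energy at B3LYP-D3(BJ)/def2-SVP in the gas phase is 46.2 kcal/mol below the complex of the two partners, with C2-C7 at 1.50 Å (bond order 1.16), S3-C5 at 1.88 Å (1.06).

The path goes on beyond the point at 97% of that stretch: the energy there is still 18.8 kcal/mol above the minimum at the product end of the path. The calculation finds a reaction energy of -65.0 kcal/mol between the minima at the two ends of the path, in electronic energy at B3LYP-D3(BJ)/def2-SVP in the gas phase. On the same geometries the more reliable ωB97M-V/def2-TZVP gives this step a reaction energy of -74.4 kcal/mol.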